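Drawn as `CO[C:1](CCC/[CH:6]=[CH:2]/[CH:8]=[CH2:4])=[CH2:3]>>CO[C@@:1]12CCC[C@@H:6]1[CH:2]=[CH:8][CH2:4][CH2:3]2`, the reactant carries a methoxy group on C1, and a chain of three methylene groups links C1 to C6. C3 and C4 are methylene ends with no substituent.

The step drawn here, read from left to right, is an intramolecular Diels-Alder reaction.

What is each molecule? The reactant is a single open chain. At one end stands the C3-C1 double bond; at the other stands the diene, in which the double bonds C2-C6 and C4-C8 are joined by the single bond C8-C2. The product, `CO[C@:1]12[CH2:3][CH2:4][CH:8]=[CH:2][C@H:6]1CCC2`, is a bicycle: a six-membered ring of C1, C6, C2, C8, C4 and C3 shares an edge with a five-membered ring of C1, C6 and the three methylene carbons of the chain.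

Which bonds are new? Two bonds form, C4-C3 and C6-C1, and these close the six-membered ring and the five-membered ring.

Which bonds are gone? No bond breaks outright as drawn. C2-C6, C4-C8 and C3-C1 each drop to a single bond, and C8-C2 rises to a double bond, the one double bond of the product.

What sits at the ends of the new bonds? C6-C1 is the shared edge of the two rings, with one hydrogen on C6 and the methoxy group on C1, and both ends are stereocentres as drawn. C4-C3 joins two methylene carbons.

Geometries, harmonic frequencies and energies are all computed at B3LYP-D3(BJ)/def2-SVP in the gas phase; each reaction energy is the difference between the reactant and the product, each at its lowest located minimum: what the product side has, less what the reactant side has; the class is one in which one molecule becomes another. This step's reaction energy is -27.8 kcal/mol in electronic energy and -24.4 kcal/mol with zero-point energy: a correction of +3.4 kcal/mol. Every vibration keeps some energy even at absolute zero, its zero-point energy; no molecule is gained or lost here, so the correction reflects stiffer or softer vibrations, not more or fewer of them. Leaving the class aside and counting all 14,077 computed steps in which one molecule becomes another, none larger than 26 non-hydrogen atoms, the median correction is 0.0 kcal/mol, four in five from -0.9 kcal/mol to +1.8 kcal/mol; for a step whose class is not counted, that gives: the electronic reaction energy as it stands, margin 1.8 kcal/mol. Among 360 counted steps of this class the median correction is +4.1 kcal/mol; +3.6 kcal/mol to +4.6 kcal/mol holds four in five; this step's own correction lies under that range. Knowing the class sharpens the estimate: add 4.1 kcal/mol to the electronic reaction energy of a further step to reach the one with zero-point energy, margin 0.5 kcal/mol, as far as that range reaches from the median; the two margins come from how far the corrections scatter; the error of the level itself is in neither. Worked on this step, the rule by the count of molecules keeps -27.8 kcal/mol; computed: -24.4 kcal/mol; 3.4 kcal/mol apart, outside the count's margin of 1.8 kcal/mol. The class's rule, worked likewise: -27.8 kcal/mol plus 4.1 kcal/mol gives -23.7 kcal/mol, 0.7 kcal/mol from the computed -24.4 kcal/mol, outside the class's margin of 0.5 kcal/mol; on this step the class's rule is the closer of the two.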